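How high is the barrier for `Br/[CH:6]=[CH:9]/[CH:5]=[CH2:1].FC[CH:2]=[O:8]>>FC[C@H:2]1[C@H:6](Br)[CH:9]=[CH:5][CH2:1][O:8]1`, and what does its transition state look like?

On seeing the two structures, the forecaster thought that the ends of the diene would close onto the two ends of the carbonyl group. As drawn, from left to right, this step is a hetero-Diels-Alder reaction of a diene with a heterodienophile. Partner A is `[CH2:1]=[CH:5]/[CH:9]=[CH:6]/Br`, which bears C1, C5, C6 and C9, and partner B is `[O:8]=[CH:2]CF`, which bears C2 and O8.

Let us read the drawing together before going on. Bromine sits on C6, and fluorine sits on the carbon next to C2. Two bonds form, C6-C2 and C1-O8, and they close a ring of six atoms in the product. C2-O8 drops to a single bond, C6-C9 and C5-C1 drop to single bonds, and C9-C5 rises to a double bond.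

Now follow the forecaster's reasoning, one step at a time. The forecaster reasoned that C2 would be the electrophilic end of the carbonyl group. It thought the fluoromethyl group beside C2 would add to that pull. The bromine on C6 was thought to donate lone-pair density into the diene and to make C6 the more nucleophilic terminus, but that ranking is probably mistaken, since such donation favours the far terminus, C1. The forecaster expected C6-C2 to be the more advanced of the two new bonds. It reasoned that C1-O8 would lag and stay longer, joining a weakly nucleophilic oxygen to the unsubstituted diene end. The forecaster pictured a central transition state, with a geometry midway between reactants and product.

The energy came next in that reasoning. The forecaster judged an unactivated aldehyde to be a poor dienophile. It thought the diene would be only weakly activated by bromine. It reasoned that bringing two molecules together would add a large entropic penalty to the free energy.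

Now let us turn to the calculation, starting with the geometry. The transition state of this step has a single imaginary frequency of 527i cm-1, and the path has a single stage.

Take the carbon-carbon bond to begin with. The optimised structure has C6-C2 measuring 2.12 Å at the transition state. The forecast of 2.05 Å for C6-C2 was 0.07 Å too short, which counts as a hit.

The carbon-oxygen bond is the other one to inspect. Here the calculation has C1-O8 measuring 2.00 Å. The forecast of 2.25 Å for C1-O8 was 0.25 Å too long.

For comparison, the finished ring has C6-C2 measuring 1.53 Å at the product end of the path and C1-O8 measuring 1.41 Å.

You also asked what the transition state looks like, and for that we need a measure of how far each bond has come. The charges are IAO charges and the bond orders are of Wiberg's kind, in the IAO basis, at B3LYP-D3(BJ)/def2-SVP. The two new bonds show a bond order of 0.41 for C6-C2 at the transition state and a bond order of 0.37 for C1-O8. C6-C2 stands at 42% of its change in bond order, and C1-O8 stands at 38% of its change in bond order. The two forming bonds have made 40% of their change in bond order on average. The blind forecast that the transition state would be central does not hold: this is an early transition state.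

Next, look at the electrons moving between the two molecules. Partner A has given up 0.17 e of charge at the transition state, and partner B has taken up 0.17 e of charge at the transition state. The frontier orbitals belong beside those charges: the gap from the HOMO of partner B to the LUMO of partner A at B3LYP-D3(BJ)/def2-SVP, 6.1 eV, is larger than the gap from the HOMO of partner A to the LUMO of partner B at B3LYP-D3(BJ)/def2-SVP, 5.4 eV.

That leaves the energy, so we fix the setting for it. The setting, unless another is named: free energy (harmonic, 1 atm), ωB97M-V/def2-TZVP//B3LYP-D3(BJ)/def2-SVP, the gas phase, with a barrier measured from the separated molecules.

Bringing both molecules into this geometry has a price, and the electronic distortion energy of partner A at B3LYP-D3(BJ)/def2-SVP in the gas phase, 24.8 kcal/mol, is larger than that of partner B, 14.5 kcal/mol. The 24.8 kcal/mol of electronic energy to distort partner A, the 14.5 kcal/mol of electronic energy to distort partner B and the electronic interaction energy of -22.1 kcal/mol between them add up to the barrier of 17.2 kcal/mol in electronic energy above the separated molecules at B3LYP-D3(BJ)/def2-SVP in the gas phase.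

Beyond the transition state, the step ends with a reaction energy that comes to -10.9 kcal/mol in free energy (harmonic, 1 atm) between the separate, relaxed molecules of the two sides at ωB97M-V/def2-TZVP//B3LYP-D3(BJ)/def2-SVP in the gas phase.

Back to your opening question: the step has a barrier that comes to 40.8 kcal/mol in free energy (harmonic, 1 atm) above the separated molecules at ωB97M-V/def2-TZVP//B3LYP-D3(BJ)/def2-SVP in the gas phase. The blind forecast of 34.0 kcal/mol for the barrier in free energy (harmonic, 1 atm) above the separated molecules at ωB97M-V/def2-TZVP//B3LYP-D3(BJ)/def2-SVP in the gas phase was 6.8 kcal/mol too low.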